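I start with what is drawn. The reactant is `C/[CH:3]=[CH:6]/[CH2:5][O:1]/[CH:7]=[CH:8]/C1CC1`. O1 sits between the methylene C5 and the vinyl carbon C7. C7 is doubly bonded to C8, and C8 carries a cyclopropyl group. On the other side, C5 is joined to C6, C6 is doubly bonded to C3, and C3 carries a methyl group. The product is `C[C@H:3]([CH:6]=[CH2:5])[C@@H:8](C1CC1)[CH:7]=[O:1]`. I read off the changes. C8-C3 forms. O1-C5 breaks. C7-O1 rises to a double bond, and C5-C6 rises to a double bond. C8-C7 drops to a single bond, and C6-C3 drops to a single bond. At the saddle point the reacting atoms form a ring of six atoms, in the boat shape.

How high is the barrier? And which number do I mean when I say that word? I fix a convention: unless something else is named, an energy here is an electronic energy at ωB97M-V/def2-TZVP on geometries from B3LYP-D3(BJ)/def2-SVP in the gas phase, and a barrier is counted from the reactant at its lowest located minimum. In that convention the saddle point has a barrier in electronic energy above the reactant at its lowest located minimum at ωB97M-V/def2-TZVP//B3LYP-D3(BJ)/def2-SVP in the gas phase that comes to 35.6 kcal/mol.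

Now I change the kind of energy, one move at a time. What does zero-point energy do? With it I get a barrier in electronic energy with zero-point energy above the reactant at its lowest located minimum at ωB97M-V/def2-TZVP//B3LYP-D3(BJ)/def2-SVP in the gas phase that comes to 33.8 kcal/mol. Next the enthalpy. The computed value is a barrier in enthalpy above the reactant at its lowest located minimum at ωB97M-V/def2-TZVP//B3LYP-D3(BJ)/def2-SVP in the gas phase that comes to 33.5 kcal/mol. Next the free energy. The same saddle point shows a barrier in free energy (harmonic, 1 atm) above the reactant at its lowest located minimum at ωB97M-V/def2-TZVP//B3LYP-D3(BJ)/def2-SVP in the gas phase that comes to 35.0 kcal/mol. Against the bare electronic energy, going from electronic energy to free energy (harmonic, 1 atm) at B3LYP-D3(BJ)/def2-SVP in the gas phase moves the barrier, counted from the reactant at its lowest located minimum, by 0.6 kcal/mol, which counts as about the same.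

What about the soft vibrations? In the treatment after Grimme, the entropy of each vibration lies between that of a harmonic oscillator and that of a free rotor, moving toward the rotor as the vibration gets softer, while zero-point energy and enthalpy stay harmonic. Treated this way, the step has a barrier in free energy (low modes after Grimme, 1 atm) above the reactant at its lowest located minimum at ωB97M-V/def2-TZVP//B3LYP-D3(BJ)/def2-SVP in the gas phase that comes to 34.5 kcal/mol. And the standard state? At the other one I find a barrier in free energy (low modes after Grimme, 1 M) above the reactant at its lowest located minimum at ωB97M-V/def2-TZVP//B3LYP-D3(BJ)/def2-SVP in the gas phase that comes to 34.5 kcal/mol.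

Now I keep the geometries and change the level. Side by side, the barrier in electronic energy above the reactant at its lowest located minimum in the gas phase, always with the saddle point and the minima on both sides as optimised at B3LYP-D3(BJ)/def2-SVP, comes to 28.6 kcal/mol at B3LYP-D3(BJ)/def2-SVP, 26.9 kcal/mol at B3LYP-D3(BJ)/def2-TZVP, 33.7 kcal/mol at ωB97X-D/6-311+G(d,p), 36.5 kcal/mol at ωB97X-D/def2-SVP and 35.6 kcal/mol at ωB97M-V/def2-TZVP. I take the shifts against the geometry's own level in turn. With the other basis, going from B3LYP-D3(BJ)/def2-SVP to B3LYP-D3(BJ)/def2-TZVP//B3LYP-D3(BJ)/def2-SVP, in electronic energy in the gas phase, lowers the barrier, counted from the reactant at its lowest located minimum, by 1.7 kcal/mol. With another functional, going from B3LYP-D3(BJ)/def2-SVP to ωB97X-D/def2-SVP//B3LYP-D3(BJ)/def2-SVP, in electronic energy in the gas phase, raises the barrier, counted from the reactant at its lowest located minimum, by 7.9 kcal/mol. For the remaining one, going from B3LYP-D3(BJ)/def2-SVP to ωB97X-D/6-311+G(d,p)//B3LYP-D3(BJ)/def2-SVP, in electronic energy in the gas phase, raises the barrier, counted from the reactant at its lowest located minimum, by 5.1 kcal/mol.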